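`Fc1c(F)c(F)c(CC[S@@H+:6][SiH2-:2])c(F)c1F>>Fc1c(F)c(F)c(CC[S:6][SiH3:2])c(F)c1F`

`C1CCC(CC[S@@H+:6][SiH2-:2])C1>>C1CCC(CC[S:6][SiH3:2])C1`

As drawn, from left to right, either reaction is a shift of a hydrogen from sulfur to silicon in the Lewis adduct of a silylene with a single thiol molecule, the second half of the insertion into the S-H bond, computed in the gas phase.

The single change between the two structures is the ring at the end of the carbon chain: a pentafluorophenyl group in the pentafluorophenyl member, a cyclopentyl group in the cyclopentyl member. The pentafluorophenyl group is a benzene ring of six carbons, five of which carry fluorine and one the chain. The cyclopentyl group is a saturated ring of five carbons, one of which carries the chain. In each member the chain consists of two methylene carbons and ends at a sulfur atom, S6. This sulfur has three bonds, to the chain, to the hydrogen H6 and to the silicon atom Si2, and it bears a positive formal charge. Si2 carries two other hydrogens and a negative formal charge. In both members the bond Si2-H6 forms and the bond S6-H6 breaks. Si2-S6 is drawn as a single bond on both sides. The changed group sits on neither S6 nor Si2, nor on a carbon next to them: two methylene carbons separate it from S6. Each product is an uncharged silyl sulfide: S6 bears the chain and Si2, and Si2 bears three hydrogens.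

No lower barrier is named where the two lie within 1.0 kcal/mol; a barrier means, for both members, the height above the reactant at its lowest located minimum; both kinds of energy rest on the geometries computed at B3LYP-D3(BJ)/def2-SVP, and the harmonic frequencies are computed there too; the numbers compared are barriers at B3LYP-D3(BJ)/def2-SVP in the gas phase; the free energies are for 298.15 K, each molecule taken as an ideal gas at 1 atm. In electronic energy one finds a barrier of 15.3 kcal/mol for the pentafluorophenyl member and of 15.4 kcal/mol for the cyclopentyl member; the gap, 0.1 kcal/mol, is too close to call. The barriers in free energy are 12.1 kcal/mol for the pentafluorophenyl member and 13.7 kcal/mol for the cyclopentyl member, a gap of 1.6 kcal/mol with the pentafluorophenyl member as the lower. From electronic energy to free energy the pentafluorophenyl member's barrier moves by -3.2 kcal/mol and the cyclopentyl member's by -1.7 kcal/mol; the gap between the two, counted as the cyclopentyl member's barrier less the pentafluorophenyl member's, changes from +0.1 kcal/mol to +1.6 kcal/mol, by 1.5 kcal/mol. For the 123 pairs counted in this class, which 117 reactions make up, a single barrier moves by a median of 2.3 kcal/mol, the gap of a pair by a median of 0.4 kcal/mol, signs left aside; eight of ten gaps stay within 0.9 kcal/mol; of the 50 pairs whose gap is called in electronic energy, the order in free energy is the same in 41, the reverse in none and too close to call in 9; this pair is among those counted. Should a further pair of this class come up, the gap in free energy is estimated as the gap in electronic energy, plus or minus 0.9 kcal/mol in eight cases of ten; a barrier by itself moves by 2.3 kcal/mol in the median, at least twice as far as a gap (0.4 kcal/mol); what is counted is what the change of the kind of energy does to a pair's gap, not the error of the harmonic treatment. This pair's gap moves by 1.5 kcal/mol, beyond the allowance of 0.9 kcal/mol; in electronic energy the two are too close to call; in free energy the pentafluorophenyl member has the lower barrier.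

How often such an estimate holds was counted on some computed cases of the class; for further cases it may hold less often.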